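Bonds to make and break, read off `CCO[C:1]1=[CH:3][C@H:8]2[CH2:11][CH2:6][C@@H:5]1[C:7](C#N)=[C:4]2C#N>>CCO[c:1]1[cH:3][cH:8][c:4](C#N)[c:7](C#N)[cH:5]1.[CH2:11]=[CH2:6]`: atoms that start apart stay apart, and C8-C11 and C5-C6 are the two that break. As drawn, from left to right, this step is a retro-Diels-Alder loss of an alkene from a bicyclooctadiene to an arene.

Notes on the reactant, `CCO[C:1]1=[CH:3][C@H:8]2[CH2:11][CH2:6][C@@H:5]1[C:7](C#N)=[C:4]2C#N`: it's bicyclic, with C5 and C8 as the two bridgeheads, each carrying one hydrogen. Three two-carbon bridges link them. C1 and C3 make one bridge, joined by a double bond, with C1 bonded to C5 and C3 bonded to C8. C7 and C4 make the second, also joined by a double bond, with C7 on C5 and C4 on C8. C6 and C11 make the third, two methylene carbons, with C6 on C5 and C11 on C8.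

Substituents next to the breaking bonds: C1 bears the ethoxy group, C3 bears a hydrogen, and C7 and C4 bear one cyano group each.

The methylene bridge leaves as ethene, `[CH2:11]=[CH2:6]`, and C6-C11 rises to a double bond. The remaining six carbons make up the ring of the arene, `CCO[c:1]1[cH:3][cH:8][c:4](C#N)[c:7](C#N)[cH:5]1`. C3-C1 and C7-C4, drawn double in the reactant, become aromatic ring bonds there, and so do C8-C3, C8-C4, C1-C5 and C5-C7, drawn single in the reactant. In the arene, C1 with its ethoxy group stands para to C4 and meta to C7.

One level serves throughout, B3LYP-D3(BJ)/def2-SVP, and the energies are electronic; a solvent model enters by single points alone, on the geometries optimised in the gas phase; as its zero a barrier has the reactant at its lowest located minimum. This step's barrier is 32.5 kcal/mol in the gas phase and 31.6 kcal/mol in a conductor-like polarizable continuum model of toluene: the change of medium shifts the barrier by -0.9 kcal/mol. Among the steps counted for the class, 158 in all, a median shift of -0.4 kcal/mol is found, and a span of -0.6 kcal/mol to -0.1 kcal/mol for eight of ten; this step belongs to those counted and lies below that span. When a further step of the class is taken up, take 0.4 kcal/mol off its barrier in the gas phase to estimate the one in the conductor-like model of toluene; the margin on that is 0.3 kcal/mol, the span's greatest distance from the median; the margin takes up the spread of the shift: how near a continuum model comes to a real solvent is another matter; with 0.3 kcal/mol of margin on 0.4 kcal/mol, eight cases of ten share the sign of the shift, while its size runs from -0.6 kcal/mol to -0.1 kcal/mol. Carried out on this step, the rule gives 32.5 kcal/mol less 0.4 kcal/mol, that is 32.1 kcal/mol; the calculation in the conductor-like model of toluene gives 31.6 kcal/mol; the gap, 0.5 kcal/mol, lies outside the margin; had nothing been taken off, 0.9 kcal/mol would lie between the two.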